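Student: If one diene and one aldehyde can join along an exo path or an endo path, what differs between the two?

Tutor: Begin with what the two paths share. Both start from the same two molecules, the diene `C1C[C:5](=[CH2:6])[C:7]1=[CH2:4]` and the aldehyde `FC[CH:2]=[O:8]`, and both arrive at the same product. The whole change, as drawn, is `C1C[C:5](=[CH2:6])[C:7]1=[CH2:4].FC[CH:2]=[O:8]>>FC[C@H:2]1[CH2:4][C:7]2=[C:5](CC2)[CH2:6][O:8]1`.

Read the diene carefully, atom by atom. C5 and C7 are joined to each other inside a four-membered ring, and each of them carries a methylene end: C6 sits on C5, and C4 sits on C7. In the aldehyde, C2 is double-bonded to O8 and carries the fluoromethyl group.

Now bring the two molecules towards each other. Two bonds form. C4-C2 forms between one methylene end and the aldehyde carbon, and C6-O8 forms between the other methylene end and the aldehyde oxygen. Trace the product ring and you pass through C2, C4, C7, C5, C6 and O8, six atoms in all. That ring shares C5 and C7 with the four-membered ring, which stays in place.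

Three double bonds of the starting molecules have to give way in the same step. C4-C7 drops to a single bond, C5-C6 drops to a single bond, and C2-O8 drops to a single bond. Meanwhile C7-C5 rises to a double bond.

All of this applies to both paths, with the same bonds made and the same bonds lost. The fork therefore lies in the name of the transition state: one is exo, the other endo, and in each the reacting atoms form a ring of six atoms.

Throughout, by bond order is meant the Wiberg bond order in the IAO basis, at B3LYP-D3(BJ)/def2-SVP. That leaves three questions to take in turn. How long are the two new bonds at each transition state? Which of them has come further? How high does each barrier stand?

Start on the exo path, where the optimised structure has C4-C2 at 2.00 Å and C6-O8 at 2.06 Å at the exo transition state. Now for the progress of the pair: C4-C2 is further along than C6-O8 at the exo transition state.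

Then turn to the endo path, which shows C4-C2 at 1.95 Å and C6-O8 at 2.11 Å at the endo transition state. The same question goes to this structure: at the endo transition state, C4-C2 is further along than C6-O8.

With both structures in front of us, we can ask about the energies. Unless something else is named, an energy here is an electronic energy at ωB97M-V/def2-TZVP on geometries from B3LYP-D3(BJ)/def2-SVP in the gas phase and a barrier is counted from the separated molecules. Setting the two paths side by side, going from the exo path to the endo path lowers the barrier in electronic energy above the separated molecules at ωB97M-V/def2-TZVP//B3LYP-D3(BJ)/def2-SVP in the gas phase by 1.7 kcal/mol, from 23.2 kcal/mol to 21.5 kcal/mol. That gives the verdict on the two computed routes: the endo path is favoured over the exo path, of the paths computed.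

Where do the two transition states differ? Look at each new bond in turn. For the carbon-carbon bond, C4-C2 at the endo transition state, 1.95 Å, is shorter than that bond at the exo transition state, 2.00 Å. For the carbon-oxygen bond, C6-O8 at the exo transition state, 2.06 Å, is shorter than that bond at the endo transition state, 2.11 Å.

And where does each transition state stand along its path? The transition state is central in both paths. Now consider the two forming bonds as a pair: the two paths are about the same in the mean share of their change in bond order that the two forming bonds have made and the synchronicity, all at the transition state.

What about the product side of the two paths? The reaction energy in electronic energy between the separate, relaxed molecules of the two sides at ωB97M-V/def2-TZVP//B3LYP-D3(BJ)/def2-SVP in the gas phase on the exo path, -26.2 kcal/mol, and that on the endo path, -26.2 kcal/mol, are about the same.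

Beside the barriers we began with stands a second pair: the barrier in electronic energy above the separated molecules at B3LYP-D3(BJ)/def2-SVP in the gas phase on the exo path, 17.3 kcal/mol, is higher than that on the endo path, 15.0 kcal/mol.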